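Bonds to make and break in `C=[CH:9][N:6]=O.[H]/[N:3]=[CH:8]/N>>C=[CH:9][NH:3][CH:8](N)[N:6]=O`: C8-N6 and N3-C9 form, C9-N6 breaks, and C8-N3 drops to a single bond. Reading both sides atom by atom helps. On the left, N6 carries the oxygen and is bonded to C9, the inner carbon of the vinyl group. In the other molecule, N3 is the imine nitrogen with its hydrogen, doubly bonded to C8, and C8 also bears the amino group. On the right, C9 is bonded to N3, N3 to C8, and C8 to N6, so the nitroso nitrogen has moved from C9 over to C8, and N3 has taken its place on C9. The vinyl group, the amino group and the nitrogen-oxygen double bond come through as drawn. Two bonds form and one breaks in this step, and the product is an open chain. At the saddle point the reacting atoms C9, N6, C8 and N3 form a ring of four atoms.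

Note to self, keep this straight: the saddle point and the minima on both sides were optimised at B3LYP-D3(BJ)/def2-SVP in gas phase, so that is the geometry's own level. Every other level here is a single point on those structures.

Open questions. How high is this saddle point at the geometry's own level? What does each of the other levels give for it? How far does each of those numbers lie from the one at the geometry's own level, and in which direction?

Unless something else is named, an energy here is an electronic energy at B3LYP-D3(BJ)/def2-SVP in the gas phase, and a barrier is counted from the separated molecules. The optimised saddle point comes with a barrier of 47.5 kcal/mol in electronic energy above the separated molecules at B3LYP-D3(BJ)/def2-SVP in the gas phase. Taking the level names in turn, the single point on the same basis set gives a barrier of 52.2 kcal/mol in electronic energy above the separated molecules at B3LYP/def2-SVP//B3LYP-D3(BJ)/def2-SVP in the gas phase. Then comes the other basis set, where one single point gives a barrier of 56.0 kcal/mol in electronic energy above the separated molecules at M06-2X/def2-TZVP//B3LYP-D3(BJ)/def2-SVP in the gas phase. The remaining single point, on that basis set too, gives a barrier of 56.7 kcal/mol in electronic energy above the separated molecules at ωB97M-V/def2-TZVP//B3LYP-D3(BJ)/def2-SVP in the gas phase.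

Now the shifts, in the same order of levels. Start with the pair on the same basis set: at B3LYP-D3(BJ)/def2-SVP, in electronic energy, the D3(BJ) dispersion term lowers the barrier, counted from the separated molecules, by 4.7 kcal/mol. On the other basis set, set against B3LYP-D3(BJ)/def2-SVP, M06-2X/def2-TZVP//B3LYP-D3(BJ)/def2-SVP raises the barrier, counted from the separated molecules, by 8.5 kcal/mol, both in electronic energy in the gas phase. And for the remaining single point, set against B3LYP-D3(BJ)/def2-SVP, ωB97M-V/def2-TZVP//B3LYP-D3(BJ)/def2-SVP raises the barrier, counted from the separated molecules, by 9.2 kcal/mol, both in electronic energy in the gas phase.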